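`[CH2:2]=[CH2:1].N/[C:7](O)=[C:4](\N)O`

Here on the board is the ring of six atoms at the saddle point in which the bonds change: C1, H1, C4, C7, H2, C2, and back to C1. We start from two molecules, `[CH2:2]=[CH2:1]` and `N/[C:7](O)=[C:4](\N)O`. In `N/[C:7](O)=[C:4](\N)O` the doubly bonded carbons are C4 and C7, and each carries an amino group and a hydroxyl group. Two hydrogens travel across the ring: H1 leaves C1 for C4, and H2 leaves C2 for C7. Two bonds break, C1-H1 and C2-H2, and two form, C4-H1 and C7-H2. C4-C7 drops to a single bond. C1-C2 is drawn double in `C=C` and triple in `C#C`. The other product is `N[CH:7](O)[CH:4](N)O`, where C4 and C7 keep their amino and hydroxyl groups and each bears a new hydrogen.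

We take the saddle point and the minima on both sides as optimised at B3LYP-D3(BJ)/def2-SVP in gas phase. Those structures then serve for single points at two other levels. That puts three levels on one set of geometries, and three questions on the board. What does each of the other levels do to the barrier, measured from the geometry's own level? How high is the barrier at each level? And what is the reaction energy at each?

We fix our convention here: barriers are counted from the separated molecules; unless something else is named they are given in electronic energy, in the gas phase, at B3LYP-D3(BJ)/def2-SVP.

We take the shifts ahead of the barriers themselves. For the level that stands next on the board, going from B3LYP-D3(BJ)/def2-SVP to M06-2X/def2-TZVP//B3LYP-D3(BJ)/def2-SVP, in electronic energy in the gas phase, raises the barrier, counted from the separated molecules, by 8.0 kcal/mol. For the remaining level, going from B3LYP-D3(BJ)/def2-SVP to ωB97M-V/def2-TZVP//B3LYP-D3(BJ)/def2-SVP, in electronic energy in the gas phase, raises the barrier, counted from the separated molecules, by 8.0 kcal/mol.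

We write the barriers themselves beneath the shifts, in the same order of levels: on the geometries optimised at B3LYP-D3(BJ)/def2-SVP, the saddle point's and those of the minima on both sides, the barrier in electronic energy above the separated molecules in the gas phase comes to 60.9 kcal/mol at B3LYP-D3(BJ)/def2-SVP, 68.9 kcal/mol at M06-2X/def2-TZVP and 68.9 kcal/mol at ωB97M-V/def2-TZVP.

That leaves the two ends of the step, the reactants on the left of the board and the products on the right. At the geometry's own level, the calculation has an 18.8 kcal/mol reaction energy in electronic energy between the separate, relaxed molecules of the two sides at B3LYP-D3(BJ)/def2-SVP in the gas phase. Beside it we write a 12.9 kcal/mol reaction energy in electronic energy between the separate, relaxed molecules of the two sides at M06-2X/def2-TZVP//B3LYP-D3(BJ)/def2-SVP in the gas phase. The last entry on the board is a 13.5 kcal/mol reaction energy in electronic energy between the separate, relaxed molecules of the two sides at ωB97M-V/def2-TZVP//B3LYP-D3(BJ)/def2-SVP in the gas phase.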